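In `C[C:1](=[O:9])[C:8](C1CCC1)=[C:3]=[O:5].C[C:4](C(F)(F)F)=[O:10]>>C[C:1]1=[C:8](C2CCC2)[C:3](=[O:5])[O:10][C@:4](C)(C(F)(F)F)[O:9]1`, two new bonds have to be made, O9-C4 and C3-O10. None of the drawn bonds breaks. The step drawn here, read from left to right, is a [4+2] cycloaddition of an alpha-oxoketene with a carbonyl compound to a 1,3-dioxin-4-one. One molecule, `C[C:1](=[O:9])[C:8](=[C:3]=[O:5])C1CCC1`, is the alpha-oxoketene. Its ketene carbon C3 carries O5 and is joined by a double bond to C8. C8 bears a cyclobutyl group and the acetyl carbon C1, and C1 holds a methyl group and the carbonyl oxygen O9. The other molecule, `C[C:4](=[O:10])C(F)(F)F`, is a ketone: its carbonyl carbon C4 carries a methyl group, a trifluoromethyl group and the carbonyl oxygen O10. Within the oxoketene, O9-C1 drops to a single bond and C8-C3 drops to a single bond, while C1-C8 rises to a double bond. Within the ketone, C4-O10 drops to a single bond. The product, `C[C:1]1=[C:8](C2CCC2)[C:3](=[O:5])[O:10][C@:4](C)(C(F)(F)F)[O:9]1`, contains a six-membered ring made up of C1, C8, C3, O10, C4 and O9. In this ring C4 is bonded to two oxygen atoms, O9 and O10, and also carries the methyl and trifluoromethyl groups; with four different substituents it is a stereocentre, drawn in one configuration. C3 is now a carbonyl carbon between C8 and O10, with O5 outside the ring. The ring double bond has a methyl group on C1 and the cyclobutyl group on C8. Every structure stays as optimised in the gas phase; a solvent model changes the energy alone; barriers are heights above the separated molecules; barriers are told in electronic energy, at B3LYP-D3(BJ)/def2-SVP. For this step a barrier of 3.1 kcal/mol in the gas phase stands beside one of 5.5 kcal/mol in a conductor-like polarizable continuum model of acetonitrile, and the shift is +2.4 kcal/mol. With 86 steps of this class counted, the shift of the barrier has +2.6 kcal/mol as its median and +1.2 kcal/mol to +3.4 kcal/mol as the span of eight in ten; this step, itself counted, lies within that span. If a further step of this class is in question, the class's rule gives that step's barrier in the conductor-like model of acetonitrile as the one in the gas phase plus 2.6 kcal/mol, the margin being 1.4 kcal/mol, the farthest that the span runs from its median; the margin takes up the spread of the shift: how near a continuum model comes to a real solvent is another matter; at 1.4 kcal/mol the margin is over half of the median's 2.6 kcal/mol: the rule says which way the barrier shifts rather than how far. Carried out on this step, the rule gives 3.1 kcal/mol plus 2.6 kcal/mol, that is 5.7 kcal/mol; the calculation in the conductor-like model of acetonitrile gives 5.5 kcal/mol, and that leaves 0.2 kcal/mol, inside the margin; without the 2.6 kcal/mol of the rule the gap is 2.4 kcal/mol.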